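Start with the reaction as drawn, and with what sits on its reacting atoms: `COc1cccc([C:4](=[CH2:8])/[CH:9]=[CH:1]\[CH3:6])c1>>COc1cccc(/[C:4]([CH3:8])=[CH:9]/[CH:1]=[CH2:6])c1`. What do you see on the left? You see a chain of five carbons, C8, C4, C9, C1 and C6, with one substituent on it. C4 carries a benzene ring, and that ring bears a methoxy group meta to the chain. C8 is a terminal methylene, double-bonded to C4. C9 and C1 each carry one hydrogen and are joined by the other double bond of the chain. C6 is a methyl group, and one of its three hydrogens, the one that moves, will be called H6. As drawn, C4 and C6 stand on the same side of the C1-C9 double bond. The left side is therefore a conjugated diene with a methyl group at one end and a methylene at the other.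

Now look at the right side. Where has H6 gone? It sits on C8, which is now the methyl group, and C6 is now the methylene. Count the hydrogens and you can check this: C6 goes from three to two, C8 from two to three, and C9 and C1 keep one each. What must change in the bonds? H6-C6 breaks and H6-C8 forms, and the two double bonds of the chain change places. C4 keeps its ring and ends up double-bonded to C9. The ring and the methoxy group take part in none of these changes. How high is the barrier to this hydrogen shift?

Each number in a solvent rests on single points at the gas-phase geometries, in electronic energy at B3LYP-D3(BJ)/def2-SVP, and is set against the gas phase; the barrier is counted from the minimum at the reactant end of the path; up to 0.5 kcal/mol counts as about the same. The calculation gives this shift a barrier of 32.2 kcal/mol in the gas phase. For acetonitrile, the conductor-like model lowers the barrier by 0.2 kcal/mol; SMD lowers it by 0.4 kcal/mol: both count as about the same as in the gas phase. For toluene, the conductor-like model lowers the barrier by 0.1 kcal/mol; SMD lowers it by 0.2 kcal/mol: both count as about the same as in the gas phase. Between the two solvents in the conductor-like model the barrier differs by 0.1 kcal/mol, which counts as about the same. The charges are IAO charges. The named atoms are the five chain carbons C8, C4, C9, C1 and C6 and the hydrogen H6: H6-C6 breaks, H6-C8 forms, C6-C1 and C9-C4 rise to double bonds, and C1-C9 and C4-C8 drop to single bonds. The named atoms bear about as much charge, whatever its sign, at the transition state as at the reactant end of the path. In every 100 steps computed alike whose named atoms bear about as much charge, signs aside, at the transition state, acetonitrile in the conductor-like model lowers the barrier in 55, raises it in 12 and leaves it about the same in 33: this step belongs to the 33 with about the same barrier; in SMD acetonitrile leaves this step's barrier about the same.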